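Made and broken bonds, by label, come straight off the drawing: `Br[C:5]#[N+:1][O-:7].CC[C:6](C)=[S:9]>>CC[C@:6]1(C)[O:7][N:1]=[C:5](Br)[S:9]1`. The step drawn here, read from left to right, is a 1,3-dipolar cycloaddition of a nitrile oxide to a thiocarbonyl group. New on the product side are C5-S9 and O7-C6, and no pair of bonded atoms ends up apart. The nitrile oxide `[O-:7][N+:1]#[C:5]Br` has bromine on C5 and a triple bond from C5 to N1; N1 carries the formal plus charge, and O7, bonded to N1, carries the formal minus charge. The thiocarbonyl partner `CC[C:6](C)=[S:9]` has a methyl group, an ethyl group and a double bond to S9 on C6. The product `CC[C@:6]1(C)[O:7][N:1]=[C:5](Br)[S:9]1` is a neutral five-membered ring running O7, N1, C5, S9, C6. In it C5-N1 is a double bond, and S9-C6 drops to a single bond. Both formal charges are gone. C6 now has four different partners: O7, S9, the methyl group and the ethyl group, and the drawing gives it one configuration. The comparison is of electronic energies in the gas phase; by reaction energy is meant the difference between the separate, relaxed molecules of the two sides; one set of geometries, optimised at B3LYP-D3(BJ)/def2-SVP, serves both levels. From B3LYP-D3(BJ)/def2-SVP to ωB97M-V/def2-TZVP this step's reaction energy goes from -47.8 kcal/mol to -55.3 kcal/mol: the reaction energy shifts by -7.5 kcal/mol. Among the 71 steps counted for this class, the shift has its median at -7.5 kcal/mol; -9.4 kcal/mol to -6.5 kcal/mol holds eight of ten; among those counted, this step lies inside that span. For a further step of this class, take 7.5 kcal/mol off the value at B3LYP-D3(BJ)/def2-SVP, and the result estimates that step's reaction energy at ωB97M-V/def2-TZVP; 1.9 kcal/mol is the margin (how far that span reaches from its median); the margin tells how well the one level can stand in for the other in this class, not how accurate either is. Worked on this step, -47.8 kcal/mol less 7.5 kcal/mol makes -55.3 kcal/mol: the value at ωB97M-V/def2-TZVP, to the tenth.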